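`COc1ccc(/[N:8]=[CH:5]/[CH:2]=[C:4](/C)[CH3:7])cc1`

One group separates the two reactions: the substituent on N8 is 4-methoxyphenyl in one member and cyclopropyl in the other. The 4-methoxyphenyl group is a six-membered carbon ring with a methoxy group para to its point of attachment; the cyclopropyl group is a three-membered carbon ring. The group stands directly on N8, an atom that gains a bond, and no bond of either group forms or breaks. The 4-methoxyphenyl member is drawn as `COc1ccc(/[N:8]=[CH:5]/[CH:2]=[C:4](/C)[CH3:7])cc1>>COc1ccc([NH:8]/[CH:5]=[CH:2]\[C:4](C)=[CH2:7])cc1`, the cyclopropyl member as `C/[C:4]([CH3:7])=[CH:2]/[CH:5]=[N:8]/C1CC1>>C[C:4](=[CH2:7])/[CH:2]=[CH:5]\[NH:8]C1CC1`. In both, C7 is a methyl carbon on C4, and H7 moves from C7 to N8: H7-C7 breaks and H7-N8 forms in the same step. Along the chain, C5-N8 and C4-C2 drop to single bonds, while C2-C5 and C7-C4 rise to double bonds. How high is the barrier in each member? How far have H7-N8 and H7-C7 come at each transition state, what charge stands on N8 there, and where does each step end?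

Energies come in here, and unless something else is named, an energy here is an electronic energy at ωB97M-V/def2-TZVP on geometries from B3LYP-D3(BJ)/def2-SVP in the gas phase, and a barrier is counted from the reactant at its lowest located minimum. With the group exchanged, from the cyclopropyl member to the 4-methoxyphenyl member the barrier in electronic energy above the reactant at its lowest located minimum at ωB97M-V/def2-TZVP//B3LYP-D3(BJ)/def2-SVP in the gas phase goes down by 3.5 kcal/mol, from 32.4 kcal/mol to 28.9 kcal/mol. For the transition states, by bond order is meant the Wiberg bond order in the IAO basis, by charge the IAO charge, at B3LYP-D3(BJ)/def2-SVP. The bond to take up is H7-N8, which ends on the atom that bears the group, and then H7-C7. On these bonds, the two members are about the same in the share of its change in bond order that H7-N8 has made, the share of its change in bond order that H7-C7 has made, the charge on H7 and the charge on C7, all at the transition state. H7-C7 and H7-N8 are about equally far along at the transition state of the 4-methoxyphenyl member. Along the path, the transition state is central in both members. The atom that bears the group comes into view with its charge: the calculation places a charge of -0.25 e on N8 at the transition state of the 4-methoxyphenyl member and a charge of -0.27 e on N8 at the transition state of the cyclopropyl member. The step ends at `[CH2:7]=[C:4](C)/[CH:2]=[CH:5]\[NH:8]c1ccc(OC)cc1` for the one member and `[CH2:7]=[C:4](C)/[CH:2]=[CH:5]\[NH:8]C1CC1` for the other, where N8 holds the former H7 and C7 stands in a terminal methylene group. Between these products and their reactants, the reaction energy in electronic energy between the separate, relaxed molecules of the two sides at ωB97M-V/def2-TZVP//B3LYP-D3(BJ)/def2-SVP in the gas phase for the 4-methoxyphenyl member, 2.8 kcal/mol, is lower than that for the cyclopropyl member, 5.8 kcal/mol. The method of the geometries has its own pair of barriers, and there the barrier in electronic energy above the reactant at its lowest located minimum at B3LYP-D3(BJ)/def2-SVP in the gas phase for the 4-methoxyphenyl member, 25.8 kcal/mol, is lower than that for the cyclopropyl member, 28.6 kcal/mol.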